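`c1cc(C[C:9](Cc2ccoc2)=[O+:4][O-:8])co1`

Let us start at the board with C9. Two methylene groups sit on it, and each of them leads to a furan ring, so the two substituents on C9 are drawn alike. C9 is also double-bonded to O4, which bears a formal positive charge, and O8, bonded to O4, bears a formal negative charge. We write the step out: `c1cc(C[C:9](Cc2ccoc2)=[O+:4][O-:8])co1>>c1cc(C[C:9]2(Cc3ccoc3)[O:8][O:4]2)co1`. The step drawn here, read from left to right, is a closure of a carbonyl oxide to a dioxirane. Reading the two sides, we see that C9-O8 forms in this step and C9-O4 drops to a single bond, while both furan rings are drawn unchanged.

The saddle point and the minima on both sides were optimised at B3LYP-D3(BJ)/def2-SVP, and each of the other levels we put up is a single point on those geometries. What is open? How high does the barrier stand at the geometry's own level, what do the other levels give for this closure, and how far does each stand from that opening number?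

Unless something else is named, an energy here is an electronic energy at B3LYP-D3(BJ)/def2-SVP in the gas phase, and a barrier is counted from the reactant at its lowest located minimum. For the closure of C9 onto O8, the calculation gives a barrier of 25.2 kcal/mol in electronic energy above the reactant at its lowest located minimum at B3LYP-D3(BJ)/def2-SVP in the gas phase. We start a column with that entry and write under it a barrier of 22.0 kcal/mol in electronic energy above the reactant at its lowest located minimum at B3LYP/6-31G(d)//B3LYP-D3(BJ)/def2-SVP in the gas phase. The next line of the column holds a barrier of 26.2 kcal/mol in electronic energy above the reactant at its lowest located minimum at PBE0-D3(BJ)/def2-SVP//B3LYP-D3(BJ)/def2-SVP in the gas phase. Then we add a barrier of 25.2 kcal/mol in electronic energy above the reactant at its lowest located minimum at M06-2X/6-311+G(d,p)//B3LYP-D3(BJ)/def2-SVP in the gas phase. The line after that carries a barrier of 26.0 kcal/mol in electronic energy above the reactant at its lowest located minimum at ωB97X-D/def2-SVP//B3LYP-D3(BJ)/def2-SVP in the gas phase. At the foot of the column stands a barrier of 22.1 kcal/mol in electronic energy above the reactant at its lowest located minimum at ωB97M-V/def2-TZVP//B3LYP-D3(BJ)/def2-SVP in the gas phase.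

Now the two ends of the step, in a second column and in the same order. It opens with a reaction energy in electronic energy between the separate, relaxed molecules of the two sides at B3LYP-D3(BJ)/def2-SVP in the gas phase that comes to -19.2 kcal/mol. Under it we write a reaction energy in electronic energy between the separate, relaxed molecules of the two sides at B3LYP/6-31G(d)//B3LYP-D3(BJ)/def2-SVP in the gas phase that comes to -22.6 kcal/mol. The next line holds a reaction energy in electronic energy between the separate, relaxed molecules of the two sides at PBE0-D3(BJ)/def2-SVP//B3LYP-D3(BJ)/def2-SVP in the gas phase that comes to -22.9 kcal/mol. Then comes a reaction energy in electronic energy between the separate, relaxed molecules of the two sides at M06-2X/6-311+G(d,p)//B3LYP-D3(BJ)/def2-SVP in the gas phase that comes to -24.7 kcal/mol. After that we enter a reaction energy in electronic energy between the separate, relaxed molecules of the two sides at ωB97X-D/def2-SVP//B3LYP-D3(BJ)/def2-SVP in the gas phase that comes to -23.7 kcal/mol. The column closes with a reaction energy in electronic energy between the separate, relaxed molecules of the two sides at ωB97M-V/def2-TZVP//B3LYP-D3(BJ)/def2-SVP in the gas phase that comes to -24.4 kcal/mol.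

Back to the barrier, and to the distance of the single points from the geometry's own level, taken down the first column. At the top of that list, going from B3LYP-D3(BJ)/def2-SVP to B3LYP/6-31G(d)//B3LYP-D3(BJ)/def2-SVP, in electronic energy in the gas phase, lowers the barrier, counted from the reactant at its lowest located minimum, by 3.2 kcal/mol. Further down the column, going from B3LYP-D3(BJ)/def2-SVP to M06-2X/6-311+G(d,p)//B3LYP-D3(BJ)/def2-SVP, in electronic energy in the gas phase, moves the barrier, counted from the reactant at its lowest located minimum, by 0.0 kcal/mol, which counts as about the same. On the line below, going from B3LYP-D3(BJ)/def2-SVP to ωB97X-D/def2-SVP//B3LYP-D3(BJ)/def2-SVP, in electronic energy in the gas phase, moves the barrier, counted from the reactant at its lowest located minimum, by 0.8 kcal/mol, which counts as about the same. And at the foot of the column, going from B3LYP-D3(BJ)/def2-SVP to ωB97M-V/def2-TZVP//B3LYP-D3(BJ)/def2-SVP, in electronic energy in the gas phase, lowers the barrier, counted from the reactant at its lowest located minimum, by 3.1 kcal/mol.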